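The forecaster thought at once of a four-centre exchange between a sigma bond and a pi bond, with no catalyst to help. The structures are these: the alkyne `C[C:8]#[CH:4]` and the ketone `C[C:3](=O)[CH:9](C)C` give one molecule, `C/[C:8](=[CH:4]/[CH:9](C)C)[C:3](C)=O`. In the ketone, C3 is the carbonyl carbon and C9 is the neighbouring carbon that bears two methyl groups. In the alkyne, C8 bears a methyl group and C4 a hydrogen. Between reactants and product C9-C3 breaks, while C3-C8 forms and C9-C4 forms. The reacting atoms C3, C8, C4 and C9 form a ring of four atoms at the transition state.

The forecaster reasoned that such an exchange has no favourable orbital overlap, so the barrier should be very high. It reasoned that the carbonyl pi system of C3 could accept electron density and that this should take something off the cost. The forecaster thought that C9, a secondary carbon, could tolerate radical or cationic character, which should help as well. Against this the forecaster argued that the size of the isopropyl group and the poor directionality of a tetrahedral carbon should add to the cost. On the geometry, the forecaster pictured C3 as planar with a low empty orbital and expected its contact with C8 to be the closer of the two new ones. C9 was expected to need much freedom from C3 in order to turn toward C4, so the forecaster expected that contact to be the long one. The forecaster judged that one advanced bond beside one long one should make the transition state central, and that heavy distortion set against the energy released should point the same way.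

The RGD1 data set reports no path followed from this saddle point at a DFT level; it assigned the saddle point to this reaction with a trained classifier. The saddle point and the energies are the set's: electronic energies at B3LYP-D3/TZVP in the gas phase, each side as the set optimised it, each molecule on its own. Ours, at B3LYP-D3(BJ)/def2-SVP on the set's geometries, are the bond orders (Wiberg, IAO basis) and the IAO charges.

The geometry of the four-membered ring comes before the energies. The optimised saddle point has C9-C4 measuring 2.33 Å at the transition state. For this contact of the isopropyl carbon with the alkyne, the forecast of 2.30 Å for C9-C4 was 0.03 Å too short, which counts as a hit. On the acyl side the same structure has C3-C8 measuring 1.66 Å. The forecast of 1.75 Å for C3-C8 was 0.09 Å too long, which counts as a hit. The bond that breaks appears as C9-C3 measuring 2.03 Å.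

The bond orders describe the same picture in another measure. The analysis assigns C3-C8 with a bond order of 0.65 and C9-C4 with a bond order of 0.23. The breaking bond appears as C9-C3 with a bond order of 0.49, and the alkyne bond as C8-C4 with a bond order of 2.13. Expressed as shares of the change between reactant and product, C3-C8 has made 66% of its change in bond order, and C9-C4 has made 23% of its change in bond order. For the bond of the ketone, C9-C3 has made 48% of its change in bond order. At the transition state, C3-C8 is further along than C9-C4, and at the transition state, C3-C8 is further along than C9-C3. On average the three forming and breaking bonds stand at 46% of their change in bond order at the transition state. As to where the saddle point lies between the two sides, the blind forecast that the transition state would be central holds: the saddle point is central.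

The energies come next. The data set's energies yield a reaction energy that comes to -35.1 kcal/mol. For the back reaction there is a 110.0 kcal/mol reverse barrier above the product. In the forward direction the calculation gives a barrier of 75.0 kcal/mol above the separate reactants. On this height, the blind forecast of 92.0 kcal/mol for the barrier was 17.0 kcal/mol too high.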